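`[H]/N=[C:7](\C/[C:6](N)=[N:5]/[H])[CH:1]=O`

Let us begin with the bonds. Two bonds have to be made, C6-C7 forms and C1-N5 forms, and one has to go, C7-C1 breaks. Write the step out and you have `[H]/N=[C:7](\C/[C:6](N)=[N:5]/[H])[CH:1]=O>>[H]/N=[C:7]1\C[C:6]1(N)[NH:5][CH:1]=O`.

What do the drawn structures tell you? In `[H]/N=[C:7](\C/[C:6](N)=[N:5]/[H])[CH:1]=O` the carbon C7 carries the formyl carbon C1 and an imine nitrogen, and a methylene group links it to C6. C6 in turn bears an amino group and is doubly bonded to N5. In `[H]/N=[C:7]1\C[C:6]1(N)[NH:5][CH:1]=O` the formyl group has left C7 and now stands on N5, C6-N5 drops to a single bond, and C6 is joined to C7. With the methylene carbon between them, these two carbons close a ring of three atoms in the product.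

And where do the four labelled atoms stand when all this happens? At the saddle point the reacting atoms C1, N5, C6 and C7 form a ring of four atoms.

Now you can put the questions. How high is the climb to this saddle point? And how far does the answer depend on the level that you ask?

Before any energy you need the convention: the level is B3LYP-D3(BJ)/def2-SVP in the gas phase and the energies are given in electronic energy, unless something else is named; a barrier is counted from the minimum at the reactant end of the path. The saddle point and the minima on both sides were optimised at that level, and every other level is a single point on those structures.

Take the barrier at the geometry's own level, at its partner that lacks the dispersion term, and at the remaining level, and the calculation finds that the barrier in electronic energy above the minimum at the reactant end of the path in the gas phase, always with the saddle point and the minima on both sides as optimised at B3LYP-D3(BJ)/def2-SVP, comes to 69.2 kcal/mol at B3LYP-D3(BJ)/def2-SVP, 69.1 kcal/mol at B3LYP/def2-SVP and 72.9 kcal/mol at ωB97M-V/def2-TZVP.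

What does the dispersion term do here? You can read it directly: at B3LYP-D3(BJ)/def2-SVP, in electronic energy, the D3(BJ) dispersion term moves the barrier, counted from the minimum at the reactant end of the path, by 0.1 kcal/mol, which counts as about the same.

What of the step to the remaining level? Here in electronic energy in the gas phase, the change from B3LYP-D3(BJ)/def2-SVP to ωB97M-V/def2-TZVP//B3LYP-D3(BJ)/def2-SVP raises the barrier, counted from the minimum at the reactant end of the path, by 3.7 kcal/mol.

One question is left: where does the product end of the path lie? For the geometry's own level the computed result is a reaction energy in electronic energy between the minima at the two ends of the path at B3LYP-D3(BJ)/def2-SVP in the gas phase that comes to 22.0 kcal/mol.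

Next to it stands a reaction energy in electronic energy between the minima at the two ends of the path at B3LYP/def2-SVP//B3LYP-D3(BJ)/def2-SVP in the gas phase that comes to 21.4 kcal/mol.

The single points at the remaining level give a reaction energy in electronic energy between the minima at the two ends of the path at ωB97M-V/def2-TZVP//B3LYP-D3(BJ)/def2-SVP in the gas phase that comes to 23.0 kcal/mol.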